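Which groups sit on the reacting atoms of `[CH:3]#[N+:7][NH-:9].C/[CH:8]=[CH:1]\C#N>>C[C@H:8]1[CH:3]=[N:7][NH:9][C@H:1]1C#N`? The step drawn here, read from left to right, is a 1,3-dipolar cycloaddition of a nitrile imine to an alkene.

In the nitrile imine `[CH:3]#[N+:7][NH-:9]`, C3 carries one hydrogen and is joined by a triple bond to N7, which bears the formal positive charge. A single bond links N7 to N9, which bears the formal negative charge and one hydrogen. This molecule has no substituent other than these two hydrogens.

What stands on the alkene? In `C/[CH:8]=[CH:1]\C#N`, C8 and C1 share the double bond. C8 carries a methyl group and one hydrogen, and C1 carries a cyano group and one hydrogen. As drawn, the methyl and cyano groups stand cis across C8-C1. Neither of these two groups holds a reacting atom.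

Which bonds change? Two bonds form, both between the two molecules. The new bond C3-C8 joins the carbon end of the nitrile imine to the alkene carbon with the methyl group. The new bond N9-C1 joins the nitrogen end to the alkene carbon with the cyano group. C8-C1 drops to a single bond, and C3-N7, a triple bond as drawn in the nitrile imine, is a double bond in the product.

What is new in the product? The two new bonds close a five-membered ring in `C[C@H:8]1[CH:3]=[N:7][NH:9][C@H:1]1C#N`, and the drawing carries no formal charges. C3 and N9 each keep their hydrogen. C8 and C1 are now stereocentres, C8 with its methyl group and C1 with its cyano group.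

Counted from the separated molecules: electronic energies, gas phase, geometries from B3LYP-D3(BJ)/def2-SVP throughout. The barrier of this step: 2.6 kcal/mol at B3LYP-D3(BJ)/def2-SVP; 5.1 kcal/mol at B3LYP-D3(BJ)/def2-TZVP; the move, +2.5 kcal/mol. In its class, 173 steps computed alike, the same change comes to +2.6 kcal/mol in the median and to between +2.1 kcal/mol and +3.9 kcal/mol in eight of ten: this step lies inside that span. For a next step of this class computed alike: add the class's median to the barrier at B3LYP-D3(BJ)/def2-SVP and allow for 1.3 kcal/mol: so near the sum came to the barrier at B3LYP-D3(BJ)/def2-TZVP in eight of ten or more of these steps. On this step itself 2.6 kcal/mol with the median added gives 5.2 kcal/mol, 0.1 kcal/mol from the 5.1 kcal/mol at B3LYP-D3(BJ)/def2-TZVP: within that allowance.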